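The bonds to be broken and remade stand in the reaction as drawn: `FC(F)(F)O[C:8]1=[C:6](C(F)(F)F)[CH2:3][N:7]=[N:5][CH2:9]1>>FC(F)(F)O[C:8]([C:6](C(F)(F)F)=[CH2:3])=[CH2:9].[N:7]#[N:5]`. Two bonds break, C3-N7 and C9-N5, and no new pair of atoms becomes bonded: every other change is one of bond order between atoms already joined. C3-C6 rises to a double bond, and so does C8-C9, while C6-C8 drops to a single bond. N5-N7, a double bond in the ring, becomes the triple bond of dinitrogen.

The reactant `FC(F)(F)O[C:8]1=[C:6](C(F)(F)F)[CH2:3][N:7]=[N:5][CH2:9]1` is a six-membered ring with the atom sequence C3, N7, N5, C9, C8, C6, closed by the bond from C6 to C3. It holds two double bonds, one between N5 and N7 and one between C6 and C8, and a methylene carbon separates them on each side, C3 on one side and C9 on the other. Those two carbons are the sole links between the nitrogen pair and the remaining ring atoms, so cutting both C3-N7 and C9-N5 frees the nitrogen pair as `N#N`. What remains is a chain of four carbons, C3, C6, C8 and C9, and that chain is the diene `[CH2:9]=[C:8](OC(F)(F)F)[C:6](=[CH2:3])C(F)(F)F`, with a methylene carbon at each end. C6 bears the trifluoromethyl group and C8 bears the trifluoromethoxy group, and both groups stay on their carbons in the product. C3 is joined to the carbon with the trifluoromethyl group and C9 to the carbon with the trifluoromethoxy group, so the two carbon-nitrogen bonds to be cut are different bonds as drawn. One molecule enters the step and two leave it. How high is the saddle point between the ring and this pair of products?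

Energies are electronic, at B3LYP-D3(BJ)/def2-SVP; the barrier is counted from the minimum at the reactant end of the path; each number in a solvent rests on single points at the gas-phase geometries and is set against the gas phase; 0.5 kcal/mol or less counts as about the same. The calculation gives the step a barrier of 9.0 kcal/mol in the gas phase. For acetonitrile, the conductor-like model raises the barrier by 1.2 kcal/mol; SMD raises it by 2.1 kcal/mol. For toluene, the conductor-like model raises the barrier by 0.7 kcal/mol; SMD raises it by 1.3 kcal/mol. Acetonitrile and toluene leave the barrier about where the other does, 0.5 kcal/mol apart, both in the conductor-like model. The charges are IAO charges. The labelled atoms are the carbons C3, C6, C8 and C9 and the nitrogens N5 and N7 as drawn; at them C3-N7 and C9-N5 break, C3-C6 and C8-C9 rise to double bonds, C6-C8 drops to a single bond, and N5-N7 becomes the triple bond of dinitrogen. Signs aside, the labelled atoms bear about as much charge at the transition state as at the reactant end of the path. Take 100 steps computed alike whose labelled atoms bear about as much charge, signs aside, at the transition state: acetonitrile in the conductor-like model lowers the barrier in 51 of them, leaves it about the same in 33 and raises it in 16; this step is among the 16 with the higher barrier; in SMD acetonitrile raises this step's barrier.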